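`C[C@H:8]1[S:2][CH:3]=[C:4]1c1ccco1>>C/[CH:8]=[C:4](\c1ccco1)[CH:3]=[S:2]`

`CC[C:4]1=[CH:3][S:2][C@H:8]1C>>CC/[C:4]([CH:3]=[S:2])=[CH:8]\C`

Each of the two reactions drawn here, read from left to right, is a four-electron ring opening of a 2H-thiete.

One change separates the two structures: the group on C4, a furan ring in the 2-furyl member and an ethyl group in the ethyl member. The furan ring has five members, one of them oxygen, and is attached to C4 through the carbon next to that oxygen. Everything else in the drawing is shared. Each reactant is a four-membered ring of S2, C3, C4 and C8, with a double bond between C3 and C4. C3 carries one hydrogen; C8 carries one hydrogen and a methyl group and is a stereocentre as drawn. Now the bonds, the same for both members. S2-C8 breaks, and no new bond forms between atoms that were apart. S2-C3 rises to a double bond. C4-C8 rises to a double bond. C3-C4 drops to a single bond. C4 is bonded to C8, one end of the breaking bond, so the changed group sits next to that bond. Each product is an open chain: a thioaldehyde at C3, joined to C4, with the C4-C8 double bond bearing the changed group on C4 and the methyl group on C8.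

Two barriers that lie 1.0 kcal/mol or less apart count as too close to call; for either member a barrier is the height above the reactant at its lowest located minimum; no structure is optimised anew for the other kind of energy: geometries and harmonic frequencies are those of B3LYP-D3(BJ)/def2-SVP; the barriers are given at B3LYP-D3(BJ)/def2-SVP, in the gas phase, all of them; zero-point-corrected means that the zero-point energy of the harmonic vibrations is added to the electronic energy.

In electronic energy the barrier is 21.7 kcal/mol for the 2-furyl member and 22.9 kcal/mol for the ethyl member: the two lie 1.2 kcal/mol apart, and the 2-furyl member has the lower barrier.

The 2-furyl member's barrier stands at 20.3 kcal/mol and the ethyl member's at 21.6 kcal/mol in the zero-point-corrected energy: the two lie 1.3 kcal/mol apart, and the 2-furyl member has the lower barrier.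

The change from electronic energy to the zero-point-corrected energy moves the 2-furyl member's barrier by -1.4 kcal/mol and the ethyl member's by -1.3 kcal/mol; the ethyl member's barrier less the 2-furyl member's makes a gap of +1.2 kcal/mol before the change and of +1.3 kcal/mol after, a move of 0.1 kcal/mol.

Across 54 counted pairs of 45 reactions in this class, the same change of the kind of energy moves a barrier by 0.9 kcal/mol in the median and a pair's gap by 0.1 kcal/mol, sizes without sign; eight of ten gaps move by 0.4 kcal/mol or less; where the gap is called in electronic energy, in 37 pairs, the order holds in the zero-point-corrected energy in 37, turns in none and is too close to call in none; this pair is one of those counted.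

Should a further pair of this class come up, the gap in electronic energy stands for the gap in the zero-point-corrected energy, give or take 0.4 kcal/mol in eight cases of ten; a single barrier is another matter: its median move, 0.9 kcal/mol, is at least twice the gap's, 0.1 kcal/mol; none of these numbers says how accurate the harmonic treatment is.

With 0.1 kcal/mol, the move of this pair's gap lies within the allowance of 0.4 kcal/mol; and the order stands: the lower barrier is the 2-furyl member's in electronic energy and in the zero-point-corrected energy.

How often such an estimate holds was counted on some computed cases of the class; for further cases it may hold less often.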